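In `CCc1ccc(-[c:7]2[n:5][s:3][c:9](=O)[o:8]2)cc1`, C7 carries a phenyl ring with an ethyl group in the para position, and it is bonded to N5 and O8 in a five-membered ring. C9 is bonded to S3 and O8 and carries a carbonyl oxygen. N5 and S3 are joined to each other and complete the ring.

The reaction as drawn is `CCc1ccc(-[c:7]2[n:5][s:3][c:9](=O)[o:8]2)cc1>>CCc1ccc([C:7]#[N+:5][S-:3])cc1.O=[C:9]=[O:8]`. The step drawn here, read from left to right, is a loss of carbon dioxide from a 1,3,4-oxathiazol-2-one to a nitrile sulfide. C7-O8 breaks and S3-C9 breaks. C9 leaves with its two oxygens, and the chain of C7, N5 and S3 stays on the aromatic ring.

How hard should this be? The forecaster reasoned that both breaking bonds were ordinary single bonds. It expected S3-C9 to be the weaker of the two and to stretch first. It thought that the forming carbon dioxide and the new carbon-nitrogen triple bond would drive the transition state.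

And the overall balance? The forecaster judged that carbon dioxide would be extremely stable. It argued that the nitrile sulfide would be a reactive dipole with separated charge. It concluded that two sigma bonds would be traded for one new pi bond and a strengthened carbonyl, and that the step should be uphill in electronic energy.

Now the saddle point itself. For what follows, barriers are counted from the reactant at its lowest located minimum; unless something else is named they are given in electronic energy, in the gas phase, at ωB97M-V/def2-TZVP//B3LYP-D3(BJ)/def2-SVP. The calculation finds a barrier of 41.0 kcal/mol in electronic energy above the reactant at its lowest located minimum at ωB97M-V/def2-TZVP//B3LYP-D3(BJ)/def2-SVP in the gas phase. The blind forecast of 32.0 kcal/mol for the barrier in electronic energy above the reactant at its lowest located minimum at ωB97M-V/def2-TZVP//B3LYP-D3(BJ)/def2-SVP in the gas phase was 9.0 kcal/mol too low.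

What happens to this figure as the kind of energy changes? Zero-point energy is the vibrational energy that a molecule keeps even in its lowest vibrational state. With that term included, the step has a barrier of 39.0 kcal/mol in electronic energy with zero-point energy above the reactant at its lowest located minimum at ωB97M-V/def2-TZVP//B3LYP-D3(BJ)/def2-SVP in the gas phase. Enthalpy comes next, with a barrier of 39.5 kcal/mol in enthalpy above the reactant at its lowest located minimum at ωB97M-V/def2-TZVP//B3LYP-D3(BJ)/def2-SVP in the gas phase. Free energy follows, and the harmonic treatment gives a barrier of 37.6 kcal/mol in free energy (harmonic, 1 atm) above the reactant at its lowest located minimum at ωB97M-V/def2-TZVP//B3LYP-D3(BJ)/def2-SVP in the gas phase. Treating the low modes after Grimme gives a barrier of 38.1 kcal/mol in free energy (low modes after Grimme, 1 atm) above the reactant at its lowest located minimum at ωB97M-V/def2-TZVP//B3LYP-D3(BJ)/def2-SVP in the gas phase. The standard state is the remaining choice, with a barrier of 37.6 kcal/mol in free energy (harmonic, 1 M) above the reactant at its lowest located minimum at ωB97M-V/def2-TZVP//B3LYP-D3(BJ)/def2-SVP in the gas phase and a barrier of 38.1 kcal/mol in free energy (low modes after Grimme, 1 M) above the reactant at its lowest located minimum at ωB97M-V/def2-TZVP//B3LYP-D3(BJ)/def2-SVP in the gas phase.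

From where else can the count start? A second starting point is the minimum at the reactant end of the path. Counted from there, the step has a barrier of 41.0 kcal/mol in electronic energy above the minimum at the reactant end of the path at ωB97M-V/def2-TZVP//B3LYP-D3(BJ)/def2-SVP in the gas phase.

Where does the step lead? The path has a reaction energy in electronic energy between the minima at the two ends of the path at ωB97M-V/def2-TZVP//B3LYP-D3(BJ)/def2-SVP in the gas phase that comes to 17.2 kcal/mol. The geometry level has a reaction energy in electronic energy between the minima at the two ends of the path at B3LYP-D3(BJ)/def2-SVP in the gas phase that comes to 8.5 kcal/mol. The two sides have a reaction energy in electronic energy between the separate, relaxed molecules of the two sides at ωB97M-V/def2-TZVP//B3LYP-D3(BJ)/def2-SVP in the gas phase that comes to 21.7 kcal/mol. The blind forecast of 8.0 kcal/mol for the reaction energy in electronic energy between the separate, relaxed molecules of the two sides at ωB97M-V/def2-TZVP//B3LYP-D3(BJ)/def2-SVP in the gas phase was 13.7 kcal/mol too low.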